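The bonds that have to change in `CC[C@:1]1(C)[CH2:6][CH:7]=[N:8]1>>CC/[C:1](C)=[N:8]\[CH:7]=[CH2:6]` are C6-C1, C6-C7, N8-C1 and C7-N8. The step drawn here, read from left to right, is a four-electron ring opening of a 1-azetine.

The starting material is a four-membered ring of three carbons and one nitrogen, closed by C1, C6, C7 and N8. C1 is a quaternary carbon: it carries a methyl group and an ethyl group, and the ring ties it to C6 and to N8. With those four different neighbours C1 is a stereocentre, and the drawing gives it one defined configuration. C6 is the ring methylene, with two hydrogens, joined to C1 and C7. C7 carries one hydrogen and is joined to N8 by the one double bond of the ring. N8 carries no hydrogen and is held to C1 by a single bond.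

The C6-C1 bond breaks, and that opens the ring. The C7-N8 double bond drops to a single bond. C6-C7 rises to a double bond, and N8-C1 rises to a double bond as well. No hydrogen changes its place, and the methyl and ethyl groups remain on C1.

The product is an isomer of the reactant: an open chain with a terminal methylene at C6 and two double bonds linked through N8 and C7. C1 now bears its two alkyl groups and a double bond to N8, and the stereocentre at C1 is gone. The drawing fixes the arrangement at that new double bond, with the ethyl group and C7 on the same side.

Both barriers count from the reactant at its lowest located minimum, at B3LYP-D3(BJ)/def2-SVP in the gas phase, with geometries and harmonic frequencies of that level; in this class one molecule passes through the saddle point. The energy that vibrations keep at absolute zero, the zero-point energy, differs between starting point and saddle point: that difference is added. In electronic energy 34.1 kcal/mol, with zero-point energy 32.0 kcal/mol: this reaction's correction comes to -2.1 kcal/mol. Four in five of 329 counted reactions of the class show a correction from -2.1 kcal/mol to -1.5 kcal/mol, median -1.8 kcal/mol. Taking 1.8 kcal/mol off the electronic barrier of each of these reactions gave the one with zero-point energy to within 0.3 kcal/mol in at least four cases in five: the margin to keep. Here: 32.3 kcal/mol with the median correction, 32.0 kcal/mol by the calculation: 0.3 kcal/mol apart, inside the margin.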